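`CCC(=O)C[CH2:7][C:6](C)(C)[S@@:4](C)=[O:8]`

The question is this: with H7-O8 to be made and H7-C7 and C6-S4 to be broken, what does the step `CCC(=O)C[CH2:7][C:6](C)(C)[S@@:4](C)=[O:8]>>CCC(=O)C[CH:7]=[C:6](C)C.C[S:4][OH:8]` consist of, and how large is its barrier? The step drawn here, read from left to right, is a sulfoxide syn elimination. The reactant `CCC(=O)C[CH2:7][C:6](C)(C)[S@@:4](C)=[O:8]` is an open-chain ketone, with an ethyl group on one side of the carbonyl carbon and on the other a chain of two methylene carbons, the second of which is C7. C7 bears H7, a second hydrogen, the neighbouring methylene carbon and C6. C6 carries no hydrogen: its four neighbours are C7, two methyl groups and S4. S4 is a stereocentre as drawn and bears C6, a methyl group and O8, to which it is drawn with a double bond. C7 and C6 are directly bonded, so the two bonds to be broken lie on neighbouring carbons, H7-C7 on one and C6-S4 on the other. C7-C6 rises to a double bond. In `CCC(=O)C[CH:7]=[C:6](C)C`, C7 bears one hydrogen and C6 two methyl groups. The second product, `C[S:4][OH:8]`, holds the new H7-O8 bond: O8 now bears the former H7 and is singly bonded to S4, which also bears its methyl group.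

One level throughout, B3LYP-D3(BJ)/def2-SVP, geometries and harmonic frequencies included; 298.15 K, an ideal gas at 1 atm; in this class one molecule passes through the saddle point; each barrier is taken from the reactant at its lowest located minimum. The Gibbs free energy of activation is the electronic barrier plus the changes in zero-point energy and thermal enthalpy, plus the entropy term, which is minus the temperature times the change in entropy. In free energy the barrier of this step reads 18.6 kcal/mol, in electronic energy 23.7 kcal/mol: they differ by the correction, -5.1 kcal/mol. Taken alone the entropy term amounts to -1.3 kcal/mol; with one molecule, translation is kept and rotation nearly so, and what changes is vibration. Counted over 127 of the class's steps, the correction has a median of -4.1 kcal/mol; the middle four fifths reach from -5.0 kcal/mol to -3.4 kcal/mol; the step told here lies under that range. A margin of 0.9 kcal/mol around the electronic barrier less 4.1 kcal/mol took in at least four in five of these steps: keep it for a further step. What the median correction gives here, 19.6 kcal/mol, misses the computed 18.6 kcal/mol by 1.0 kcal/mol: outside the margin. With the geometries unchanged, a better level, ωB97M-V/def2-TZVP, gives this step an electronic barrier of 35.4 kcal/mol.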